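`O(c1cc(N(C(=O)C(C)C)Cc2ccc(OC)c(OC[CH:4]=[CH2:5])[c:3]2)cc(c1OC)OC)C`

C4-C3 is the bond that has to form in `O(c1cc(N(C(=O)C(C)C)Cc2ccc(OC)c(OC[CH:4]=[CH2:5])[c:3]2)cc(c1OC)OC)C>>C(c1ccc(c2[c:3]1[C@@H:4](CO2)[CH2:5])OC)N(c1cc(OC)c(c(OC)c1)OC)C(=O)C(C)C`. Nothing breaks as drawn, and C5-C4 becomes single. This is a five-membered ring closure by an aryl radical onto an allyl group.

Which groups surround the reacting atoms? C3 is a ring carbon that carries the unpaired electron and no hydrogen. One of its ring neighbours bears the allyloxy group, and the other bears the methylene that links the ring to the amide nitrogen. The next ring carbon beyond the allyloxy group bears a methoxy group. C4 is the inner carbon of the allyl group, and C5 is its terminal methylene.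

What does the new bond build? The drawn product has a five-membered ring fused to the benzene ring, and that new ring holds one oxygen. C5 stands outside it, on C4, as a methylene that carries the unpaired electron. The trimethoxyphenyl ring and the acyl group on the nitrogen show no change in the drawing.

How far apart are C4 and C3 in the transition structure, and how long is C5-C4 there? The calculation finds C4-C3 at 2.36 Å at the saddle point and C5-C4 at 1.34 Å at the transition state. Beside these stand C5-C4 at 1.32 Å at the start of the path, then C4-C3 at 1.52 Å at the end of the path and C5-C4 at 1.49 Å in the path's last minimum.

How high does the barrier lie, and where does the step come out? For the energies, counting starts at the minimum at the start of the path, with gas-phase free energy (298 K and 1 atm, low modes treated after Grimme). Structures and energies were taken from a neural network potential named OrbMol v2. This step has a barrier that comes to 2.5 kcal/mol. In the calculation it also has a reaction energy that comes to -34.9 kcal/mol between the two end minima. The barrier is that of a single starting conformer. The potential approximates ωB97M-V with def2-TZVPD.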